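`CC(=O)[C:1]#[N+:2][O-:3].C[C:6]#[C:5]C#N`

Let's begin with a ring of five atoms, C1, N2, O3, C5 and C6: the ring that the reacting atoms make at the saddle point, and it holds every bond that changes in this step. Here is the reaction as drawn: `CC(=O)[C:1]#[N+:2][O-:3].C[C:6]#[C:5]C#N>>CC(=O)[c:1]1[n:2][o:3][c:5](C#N)[c:6]1C`. As drawn, from left to right, this step is a 1,3-dipolar cycloaddition of a nitrile oxide to an alkyne.

What do you have on the left? Two molecules. In the nitrile oxide, C1 is joined to N2 by a triple bond and N2 to O3 by a single bond; N2 carries the formal plus charge and O3 the formal minus charge. The other molecule is the alkyne, with its triple bond between C6 and C5. And on the right? One neutral molecule, with a five-membered ring made of C1, N2, O3, C5 and C6.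

Which bonds form? Two of them. C1-C6 forms, joining the carbon of the nitrile oxide to one alkyne carbon, and O3-C5 forms, joining the oxygen to the other alkyne carbon. Which bonds break? None: every pair of atoms joined on the left stays joined on the right. What becomes of the two triple bonds? C1-N2 drops to a double bond in the ring as drawn, and C6-C5 drops to a double bond as well. N2-O3 is drawn as a single bond on both sides of the arrow.

Now, what does this step carry at its reacting atoms? C1 bears an acetyl group, joined through its carbonyl carbon. C6 bears a methyl group. C5 bears a cyano group, joined through its nitrile carbon. N2 and O3 bear no group at all. So the new bond C1-C6 links the carbon with the acetyl group to the carbon with the methyl group, and the new bond O3-C5 links the oxygen to the carbon with the cyano group. Read round the ring of the product and you meet C1 with its acetyl group, N2, O3, C5 with its cyano group, and C6 with its methyl group. The acetyl and cyano groups are drawn alike on both sides of the arrow.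

How far a bond has come means the share that it has made of its change in Wiberg bond order between the path's two ends; energies are electronic, at B3LYP-D3(BJ)/def2-SVP, in the gas phase, counted from the complex of the two partners. The barrier comes to 17.8 kcal/mol, the reaction energy to -68.1 kcal/mol. The saddle point has C1-C6 at 2.20 Å (bond order 0.28) and O3-C5 at 2.43 Å (bond order 0.16). On the mean the two forming bonds have come 19% of their way at the saddle point; the 118 steps of its class computed alike show a median of 18%, eight of ten between 16% and 20%: this step lies at the upper edge of that span, within a point of its end. Halved at the median of their reaction energies, -76.2 kcal/mol, these steps show a median of 17% at the saddle points of the more downhill half and of 19% in the other half: in this class the bonds have come less far at the saddle points of the more downhill steps; this step is of the less downhill half. Its class beside two others computed alike, in the order of their median reaction energies; each gives that median and the median of how far the bonds have come at the saddle points: this step's class, 118 steps: -76.2 kcal/mol, 18%; a transfer of two hydrogens from an amine borane to a carbonyl group, 97 steps: -15.3 kcal/mol, 38%; a retro-Diels-Alder loss of an alkyne from a 7-oxanorbornadiene to a furan, 90 steps: +11.2 kcal/mol, 60%. On a next step of this step's class allow for 2 points to either side of the class's median: eight of ten or more of its steps lie within that; less far the more downhill that next step is.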